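What stands on the reacting atoms? The reaction as drawn is `C[Si:5](C)(C1CC1)[CH2:1][C:2]#[N:4]>>C[Si:5](C)(C1CC1)[N:4]=[C:2]=[CH2:1]`. On the left, Si5 carries two methyl groups and a cyclopropyl ring of three carbons, and its fourth bond goes to the methylene carbon C1. C1 is joined to C2, the carbon of the cyano group, and C2 is joined to the terminal nitrogen N4. On the right, Si5 keeps those three groups and is bonded to N4. Si5-C1 breaks and Si5-N4 forms. C1-C2 rises to a double bond, and C2-N4, drawn triple on the left, is drawn double on the right. The step drawn here, read from left to right, is a 1,3 shift of silicon from carbon to nitrogen in alpha-silyl nitriles.

The saddle point and the minima on both sides were optimised at B3LYP-D3(BJ)/def2-SVP, and every other level here is a single point on those geometries. A barrier is always a barrier at some level. What, then, has to be known about this one saddle point? How far does its barrier shift at each other level, and what is the barrier at each? Energies are given in electronic energy at B3LYP-D3(BJ)/def2-SVP in the gas phase and a barrier is counted from the reactant at its lowest located minimum, unless something else is named.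

What does the first single point do? In electronic energy in the gas phase, the change from B3LYP-D3(BJ)/def2-SVP to B3LYP/6-31G(d)//B3LYP-D3(BJ)/def2-SVP moves the barrier, counted from the reactant at its lowest located minimum, by 0.6 kcal/mol: the two values count as about the same. Is that shift a matter of one level alone? The next single point keeps the same basis set. In electronic energy in the gas phase, the change from B3LYP-D3(BJ)/def2-SVP to B3LYP-D3(BJ)/6-31G(d)//B3LYP-D3(BJ)/def2-SVP moves the barrier, counted from the reactant at its lowest located minimum, by 0.9 kcal/mol: the two values count as about the same. Two levels remain, each with another functional and another basis set than the geometry's own. What does the first of them do? In electronic energy in the gas phase, the change from B3LYP-D3(BJ)/def2-SVP to ωB97M-V/def2-TZVP//B3LYP-D3(BJ)/def2-SVP lowers the barrier, counted from the reactant at its lowest located minimum, by 2.1 kcal/mol. And the second? In electronic energy in the gas phase, the change from B3LYP-D3(BJ)/def2-SVP to ωB97X-D/def2-TZVP//B3LYP-D3(BJ)/def2-SVP moves the barrier, counted from the reactant at its lowest located minimum, by 0.2 kcal/mol: the two values count as about the same.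

A shift leaves the barrier itself still to be stated. What does the calculation give at each level? With the saddle point and the minima on both sides kept as optimised at B3LYP-D3(BJ)/def2-SVP, the barrier in electronic energy above the reactant at its lowest located minimum in the gas phase comes to 54.8 kcal/mol at B3LYP-D3(BJ)/def2-SVP, 55.4 kcal/mol at B3LYP/6-31G(d), 53.9 kcal/mol at B3LYP-D3(BJ)/6-31G(d), 52.7 kcal/mol at ωB97M-V/def2-TZVP and 55.0 kcal/mol at ωB97X-D/def2-TZVP.

What of the two ends of the step, taken in the same order and starting from the geometry's own level? The calculation assigns the step a reaction energy that comes to 6.9 kcal/mol in electronic energy between the reactant and the product, each at its lowest located minimum at B3LYP-D3(BJ)/def2-SVP in the gas phase. The first single point brings a reaction energy that comes to 8.0 kcal/mol in electronic energy between the reactant and the product, each at its lowest located minimum at B3LYP/6-31G(d)//B3LYP-D3(BJ)/def2-SVP in the gas phase. The second brings a reaction energy that comes to 9.2 kcal/mol in electronic energy between the reactant and the product, each at its lowest located minimum at B3LYP-D3(BJ)/6-31G(d)//B3LYP-D3(BJ)/def2-SVP in the gas phase. The third brings a reaction energy that comes to 8.6 kcal/mol in electronic energy between the reactant and the product, each at its lowest located minimum at ωB97M-V/def2-TZVP//B3LYP-D3(BJ)/def2-SVP in the gas phase. The fourth brings a reaction energy that comes to 8.8 kcal/mol in electronic energy between the reactant and the product, each at its lowest located minimum at ωB97X-D/def2-TZVP//B3LYP-D3(BJ)/def2-SVP in the gas phase.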